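Question: in the step `C[N:6](C)[C@H:8](N)[CH2:1][C:9]#N>>N[CH:8]=[CH2:1].C[N:6](C)[C:9]#N`, which bonds change, in which sequence, and how high is the climb?

Answer, starting from the drawing. C8 carries a hydrogen, a primary amino group and the dimethylamino group, which is attached through N6. Its remaining neighbour is the methylene carbon C1. C1 carries the cyano group, attached through C9. N6 and C9 are therefore linked through C8 and C1. Comparing the two sides of the arrow, N6-C9 forms, C1-C9 breaks and C8-N6 breaks, and C8-C1 rises to a double bond. The nitrile nitrogen stays bonded to C9 on both sides. The products are `[CH2:1]=[CH:8]N`, which keeps the primary amino group on C8, and `C[N:6](C)[C:9]#N`, in which the dimethylamino group stands on the cyano carbon C9. At the transition state the reacting atoms N6, C8, C1 and C9 form a ring of four atoms.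

From these structures one would expect a strongly polarised route. The forecaster reasoned that the primary amino group on C8 would stabilise an iminium-like centre once C8-N6 loosened. The departing N6 should keep its lone pair and behave as a nucleophile. The cyano group was thought to be a good acceptor, so N6 should be able to add to C9 before C1-C9 gave way. The forecaster thought that charge separation would build up during this migration. The forecaster expected C1-C9 to break only after that addition. The electrons of that bond should then flow into the new C8-C1 double bond and neutralise the iminium-like centre. The path should therefore run in two stages: first the migration of N6 from C8 to C9, then the cleavage of C1-C9. N6-C9 would thus change before C1-C9. The forecaster reasoned that a roughly thermoneutral change with reorganisation at both ends would place the transition state centrally. The forecaster reasoned that a four-atom arrangement with charge separation would be costly. It guessed the height of the barrier from that cost.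

With these expectations stated, follow the reaction from the reactant end towards the product end. The level is B3LYP-D3(BJ)/def2-SVP in the gas phase and the energies are given in electronic energy, unless something else is named; a barrier is counted from the minimum at the reactant end of the path. Bond orders are Wiberg bond orders in the IAO basis. Each place on the path is read by its position, its energy and three bonds of the ring. Those three are N6-C9, C1-C9 and C8-N6. At 26% of the stretch of the path in which the bonds change the electronic energy at B3LYP-D3(BJ)/def2-SVP in the gas phase is 44.6 kcal/mol above the minimum at the reactant end of the path, with N6-C9 at 1.82 Å (bond order 0.38), C1-C9 at 1.51 Å (0.97), C8-N6 at 1.77 Å (0.74).

The saddle point is the next thing to locate. Where does the transition state lie? The transition state comes at 54% of the stretch of the path in which the bonds change. On its position, the blind forecast that the transition state would be central holds: judged by how far the bond changes have come, the transition state is central.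

Next comes the question of height. The climb to the saddle point comes out as a barrier in electronic energy above the minimum at the reactant end of the path at B3LYP-D3(BJ)/def2-SVP in the gas phase that comes to 60.7 kcal/mol. Beside that figure stands a barrier in electronic energy above the minimum at the reactant end of the path at ωB97M-V/def2-TZVP//B3LYP-D3(BJ)/def2-SVP in the gas phase that comes to 67.9 kcal/mol. For the height, the blind forecast of 50.0 kcal/mol for the barrier in electronic energy above the minimum at the reactant end of the path at B3LYP-D3(BJ)/def2-SVP in the gas phase was 10.7 kcal/mol too low.

Then the bonds at that saddle point. Of the three bonds being read, C8-N6 and N6-C9 are about equally far along at the transition state. At the transition state, C1-C9 is less advanced than N6-C9, and at the transition state, C8-N6 is further along than C1-C9.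

Do the bonds change together or one after the other? The answer lies in the position along the stretch that belongs to each bond. N6-C9 is half changed at 41% of the stretch of the path in which the bonds change, and C8-N6 is half changed at 44% of that stretch. C1-C9 is half changed at 70% of that stretch. Along the path N6-C9 and C8-N6 change together, and along the path C8-N6 changes before C1-C9. On the sequence of N6-C9 and C1-C9: the blind forecast that N6-C9 would change before C1-C9 along the path holds: along the path N6-C9 changes before C1-C9. The forecast that the path would run in two stages does not hold: along the path the bonds change in one stage.

The next place to read lies beyond the saddle point, with the same three bonds in view. At 75% of the stretch of the path in which the bonds change the electronic energy at B3LYP-D3(BJ)/def2-SVP in the gas phase is 55.6 kcal/mol above the minimum at the reactant end of the path, with N6-C9 at 1.43 Å (bond order 0.98), C1-C9 at 1.90 Å (0.42), C8-N6 at 2.45 Å (0.07). At 75% of that stretch the path is not yet at its end: the energy there lies 41.3 kcal/mol above the minimum at the product end of the path. The step has a 14.3 kcal/mol reaction energy in electronic energy between the minima at the two ends of the path at B3LYP-D3(BJ)/def2-SVP in the gas phase. At this level and between these minima, the step is more uphill than the roughly thermoneutral change that the forecaster expected.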